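Which number do people mean when they quote "the barrier" of one saddle point?

Let us start from the drawing, because every number belongs to one step: `C[Si](C)(C)C[C:1]1=[CH:2][CH2:7][C:6](=[O:9])[C@@H:8]1C>>C[Si](C)(C)C/[C:1](=[CH:8]/C)[CH:2]=[CH2:7].[C-:6]#[O+:9]`. The ring of the reactant has five atoms. The carbonyl carbon C6 sits between C7, a methylene carbon, and C8, which carries a methyl group. Next to C8 stands C1, which carries the trimethylsilylmethyl group and is double-bonded to C2. Bonds C8-C6 and C7-C6 both break, so C6 leaves with its oxygen O9 as a separate molecule. In the open chain, C8-C1 rises to a double bond, C2-C7 rises to a double bond, and C1-C2 drops to a single bond, while in the departing molecule C6-O9 rises to a triple bond. The methyl group stays on C8, and the trimethylsilylmethyl group stays on C1.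

The step drawn here, read from left to right, is a cheletropic loss of carbon monoxide from a cyclic ketone to a diene.

So there are three things to ask. How high is the saddle point between these two ends? How far does that height move when the same geometries receive another level of theory? And what does a continuum medium do to it?

A height needs a convention before it means anything. Unless something else is named, an energy here is an electronic energy at ωB97M-V/def2-TZVP on geometries from B3LYP-D3(BJ)/def2-SVP in the gas phase, and a barrier is counted from the reactant at its lowest located minimum. On that convention, the step has a barrier of 60.0 kcal/mol in electronic energy above the reactant at its lowest located minimum at ωB97M-V/def2-TZVP//B3LYP-D3(BJ)/def2-SVP in the gas phase.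

Now keep every geometry as it is and change the way the energy is evaluated. With the saddle point and the minima on both sides kept as optimised at B3LYP-D3(BJ)/def2-SVP, the barrier in electronic energy above the reactant at its lowest located minimum in the gas phase comes to 57.0 kcal/mol at B3LYP-D3(BJ)/def2-SVP, 55.5 kcal/mol at B3LYP/6-31G(d), 60.4 kcal/mol at PBE0-D3(BJ)/def2-TZVP, 66.1 kcal/mol at ωB97X-D/def2-SVP and 60.0 kcal/mol at ωB97M-V/def2-TZVP.

Each of these can also be set against the level that supplied the geometries. Take the comparisons one at a time. Going from B3LYP-D3(BJ)/def2-SVP to B3LYP/6-31G(d)//B3LYP-D3(BJ)/def2-SVP, in electronic energy in the gas phase, lowers the barrier, counted from the reactant at its lowest located minimum, by 1.5 kcal/mol. Next, going from B3LYP-D3(BJ)/def2-SVP to PBE0-D3(BJ)/def2-TZVP//B3LYP-D3(BJ)/def2-SVP, in electronic energy in the gas phase, raises the barrier, counted from the reactant at its lowest located minimum, by 3.5 kcal/mol. As the third comparison, going from B3LYP-D3(BJ)/def2-SVP to ωB97X-D/def2-SVP//B3LYP-D3(BJ)/def2-SVP, in electronic energy in the gas phase, raises the barrier, counted from the reactant at its lowest located minimum, by 9.1 kcal/mol.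

The medium comes at the end of our list, with two solvents, each treated by two continuum models. For the first solvent, going from the gas phase to a conductor-like polarizable continuum model of toluene at B3LYP-D3(BJ)/def2-SVP, in electronic energy, raises the barrier, counted from the reactant at its lowest located minimum, by 1.2 kcal/mol. With its second model, going from the gas phase to the SMD (solvation model based on density) continuum model of toluene at B3LYP-D3(BJ)/def2-SVP, in electronic energy, raises the barrier, counted from the reactant at its lowest located minimum, by 2.5 kcal/mol. For the other solvent, going from the gas phase to a conductor-like polarizable continuum model of acetonitrile at B3LYP-D3(BJ)/def2-SVP, in electronic energy, raises the barrier, counted from the reactant at its lowest located minimum, by 2.1 kcal/mol. With its second model, going from the gas phase to the SMD (solvation model based on density) continuum model of acetonitrile at B3LYP-D3(BJ)/def2-SVP, in electronic energy, raises the barrier, counted from the reactant at its lowest located minimum, by 3.5 kcal/mol.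

Where does the step lead, then, once C6 and O9 have departed?

The step shows a reaction energy of 29.1 kcal/mol in electronic energy between the minima at the two ends of the path at B3LYP-D3(BJ)/def2-SVP in the gas phase. The step has a reaction energy of 25.2 kcal/mol in electronic energy between the minima at the two ends of the path at ωB97M-V/def2-TZVP//B3LYP-D3(BJ)/def2-SVP in the gas phase.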